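The case under discussion is `C[C:7]1=[C:1](c2ccc(F)cc2)[CH2:3][C:8](=O)[O:4][CH2:2]1>>C[C:7]([C:1](c1ccc(F)cc1)=[CH2:3])=[CH2:2].O=[C:8]=[O:4]`.

As drawn, from left to right, this step is a retro-hetero-Diels-Alder loss of carbon dioxide from a 3,6-dihydro-2-pyranone to a diene.

On the left of the arrow, a para-fluorophenyl group sits on C1 and a methyl group on C7, and these two carbons are the alkene carbons of the ring, with no hydrogen on either. C3 and C2 are methylene carbons. C3 stands between C1 and the carbonyl carbon C8, and C2 stands between C7 and the ring oxygen O4. C8 bears the carbonyl oxygen and is bonded to O4, and this is the ester group of the ring. The atoms C7, C1, C3, C8, O4 and C2 make up a ring of six atoms. The reactant is one neutral molecule, and the right of the arrow holds two neutral molecules, the diene and carbon dioxide. Two bonds break, C3-C8 and C2-O4. C8 and O4, one atom from each of these bonds, are bonded to each other, and this pair leaves the ring with the carbonyl oxygen as carbon dioxide. In that molecule O4-C8 rises to a double bond. In the carbon chain that remains, C3-C1 rises to a double bond and C7-C2 rises to a double bond, while C1-C7 drops to a single bond. C2 and C3 are the two terminal methylene carbons of the diene, joined through C7 and C1.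

Every barrier is taken from the reactant at its lowest located minimum; the level is B3LYP-D3(BJ)/def2-SVP throughout, and the kind of energy is electronic; the structures are the gas-phase ones throughout, and a solvent model is laid on them in single-point calculations.

This step's barrier is 35.2 kcal/mol in a conductor-like polarizable continuum model of acetonitrile and 36.4 kcal/mol in the SMD (solvation model based on density) continuum model of acetonitrile: a change of +1.2 kcal/mol.

Across the 493 steps counted in this class, the median of the shifts is +0.7 kcal/mol, and +0.3 kcal/mol to +1.1 kcal/mol is the span of eight in ten; this step is one of the counted; it lies above that span.

When a further step of the class is taken up, add 0.7 kcal/mol to its barrier in the conductor-like model of acetonitrile to estimate the one in the SMD model of acetonitrile; the margin on that is 0.4 kcal/mol (so far does the span reach from its median); the margin takes up the spread of the shift: how near a continuum model comes to a real solvent is another matter; at 0.4 kcal/mol the margin is over half of the median's 0.7 kcal/mol: the rule says which way the barrier shifts rather than how far.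

This step's barrier by the rule is 35.2 kcal/mol plus 0.7 kcal/mol, which is 35.9 kcal/mol; computed in the SMD model of acetonitrile, the barrier is 36.4 kcal/mol, a distance of 0.5 kcal/mol, outside the margin; had nothing been added, 1.2 kcal/mol would lie between the two.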